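Student: When somebody quotes the barrier of this cycloaddition, which number do they mean?

Tutor: Look at the structures before any number. The dipole is `[CH2:5]=[N+:7]=[N-:3]`, a methylene end C5 joined through N7 to the terminal N3. Its partner is `C[C:2](C)=[CH:6]C=O`, in which C2 carries two methyl groups and C6 carries the aldehyde group. In the product `C[C:2]1(C)[CH2:5][N:7]=[N:3][C@@H:6]1C=O` the bond C5-C2 forms and the bond N3-C6 forms, and C2-C6 and C5-N7 each drop to a single bond. The drawn product is a ring of five atoms.

From these structures the forecaster reasoned that the aldehyde group should ease the attack on C2. It thought that the two methyl groups on C2 would hamper the approach of C5 and would outweigh that help. The forecaster expected a strong release of energy from trading two pi bonds for two sigma bonds, and it thought that the quaternary carbon and the lost conjugation would trim it.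

Now a convention is needed: unless something else is named, an energy here is an electronic energy at ωB97M-V/def2-TZVP on geometries from B3LYP-D3(BJ)/def2-SVP in the gas phase, and a barrier is counted from the separated molecules. For the saddle point the calculation finds a barrier of 13.4 kcal/mol in electronic energy above the separated molecules at ωB97M-V/def2-TZVP//B3LYP-D3(BJ)/def2-SVP in the gas phase. On that barrier, the blind forecast of 15.0 kcal/mol for the barrier in electronic energy above the separated molecules at ωB97M-V/def2-TZVP//B3LYP-D3(BJ)/def2-SVP in the gas phase lies 1.6 kcal/mol over the calculated value and counts as a hit. The blind forecast of -38.0 kcal/mol for the reaction energy in electronic energy between the separate, relaxed molecules of the two sides at ωB97M-V/def2-TZVP//B3LYP-D3(BJ)/def2-SVP in the gas phase lies 6.0 kcal/mol under the calculated value.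

Next, the kind of energy. With the vibrations' lowest level included, going from electronic energy to electronic energy with zero-point energy at B3LYP-D3(BJ)/def2-SVP in the gas phase raises the barrier, counted from the separated molecules, by 2.2 kcal/mol. The enthalpy of activation is the difference in heat content between the transition state and the starting point at the chosen temperature. In this system, going from electronic energy to enthalpy at B3LYP-D3(BJ)/def2-SVP in the gas phase raises the barrier, counted from the separated molecules, by 1.1 kcal/mol. The free energy comes next, and the same saddle point then stands at a barrier of 27.5 kcal/mol in free energy (harmonic, 1 atm) above the separated molecules at ωB97M-V/def2-TZVP//B3LYP-D3(BJ)/def2-SVP in the gas phase. With the other treatment of the low modes and the other standard state, one obtains a barrier of 26.0 kcal/mol in free energy (low modes after Grimme, 1 M) above the separated molecules at ωB97M-V/def2-TZVP//B3LYP-D3(BJ)/def2-SVP in the gas phase.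

Finally, the starting point of the count. The two partners form a complex on the way to the saddle point, and counting from it yields a barrier of 18.0 kcal/mol in electronic energy above the complex of the two partners at ωB97M-V/def2-TZVP//B3LYP-D3(BJ)/def2-SVP in the gas phase.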